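How far can the median of a class stand in for one of its members? Let us try the question on a case we can draw, and start with the drawing.

The reactant is `[H]/N=C([N:3]=C)/[C:2](C)=[CH:4]\O`, an open chain. C2 carries a methyl group and is drawn with a double bond to C4, and C4 carries the hydroxyl group. On the other side, C2 is joined to the imine carbon, and that carbon holds N3, which in turn bears a terminal methylene group. The product is `[H]/N=C1\[N+:3](=C)[C@@H:4](O)[C-:2]1C`. We read off what has happened: C4-N3 forms, and C2-C4 drops to a single bond. N3, the imine carbon, C2 and C4 now make a ring of four atoms in the drawn product. N3 is written with a positive formal charge and keeps its double bond to the methylene carbon, while C2 is written with a negative formal charge. Nothing leaves the molecule, and the hydrogen atoms stay where they were.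

What does it cost to close this ring? Before we write an energy on the board we fix our convention: what follows is electronic energy at ωB97M-V/def2-TZVP on geometries from B3LYP-D3(BJ)/def2-SVP in the gas phase wherever nothing else is named, with each barrier counted from the minimum at the reactant end of the path. For this ring closure we find a 56.0 kcal/mol barrier in electronic energy above the minimum at the reactant end of the path at ωB97M-V/def2-TZVP//B3LYP-D3(BJ)/def2-SVP in the gas phase. And where does the path end? The product side comes out with a reaction energy of 42.5 kcal/mol in electronic energy between the minima at the two ends of the path at ωB97M-V/def2-TZVP//B3LYP-D3(BJ)/def2-SVP in the gas phase. As for the place of the top along the path, the saddle point is central.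

Now we step back from the single case. What do the members share?

The members of the class share this much: C4-N3 forms, and C2-C4 changes its bond order, from one reactant molecule, in the RGD1 data set, computed anew at B3LYP-D3(BJ)/def2-SVP. Nothing else is shared by rule. The numbers of the class are counted over 33 of the reactions of this class from the RGD1 data set that we have computed anew, drawn by lot, each with a path of our own that joins its two ends.

Over that sample we get a median barrier of the class of 62.9 kcal/mol in electronic energy above the minimum at the reactant end of the path. Beside it stands a median reaction energy of the class of 52.7 kcal/mol in electronic energy. That median barrier is our anchor; it is a median, and it is not this reaction's barrier.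

What does the card say about our molecule when our molecule is taken out of the count? Here the class card's estimate of 64.0 kcal/mol for the barrier in electronic energy above the minimum at the reactant end of the path at ωB97M-V/def2-TZVP//B3LYP-D3(BJ)/def2-SVP in the gas phase, made without this reaction, came out 8.0 kcal/mol too high. How good is such a stand-in across the sample? The test gives a mean absolute error of 12.5 kcal/mol for the card's own estimate of the barrier in electronic energy (the median of the other members), each member left out in turn. Counted more strictly, for 9% of the members the left-out estimate lies within two kcal/mol of the calculated barrier.

The geometry remains. How long is the new bond at the top of the path? Across the sample we have a median C4-N3 length of 1.84 Å at the transition states of the class, framed by a 10th-percentile C4-N3 length of 1.74 Å and a 90th-percentile C4-N3 length of 1.94 Å. The optimised saddle point of our own reaction has C4-N3 at 1.91 Å at the transition state. Set against that length, the class card's estimate of 1.84 Å for C4-N3 at the transition state, made without this reaction, came out 0.07 Å too short.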